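Read as drawn, `Clc1ccc([CH:5]=[N+:8]=[N-:2])cc1` has its carbon end, C5, bonded to one hydrogen and to a chlorophenyl ring, with the chlorine para to C5 on that ring. C5 is doubly bonded to N8, which carries the formal positive charge, and N8 is doubly bonded to the terminal N2, which carries the formal negative charge. The partner `COCC[C:3]#[CH:4]` is a terminal alkyne: C4 bears one hydrogen, and C3 bears a methoxyethyl chain whose ether oxygen stands two carbons away from C3. The alkyne thus has one substituted end and one unsubstituted end, and the diazo compound has one carbon end and one nitrogen end.

Two pairings are open to these ends, and each closes a five-membered ring. The substituted carbon at nitrogen path is drawn as `Clc1ccc([CH:5]=[N+:8]=[N-:2])cc1.COCC[C:3]#[CH:4]>>COCC[C:3]1=[CH:4][C@H:5](c2ccc(Cl)cc2)[N:8]=[N:2]1`. Here C5-C4 forms and N2-C3 forms, which leaves the chain-bearing C3 attached to N2 in `COCCC1=C[C@H](c2ccc(Cl)cc2)N=N1`. The substituted carbon at carbon path is drawn as `Clc1ccc([CH:5]=[N+:8]=[N-:2])cc1.COCC[C:3]#[CH:4]>>COCC[C:3]1=[CH:4][N:2]=[N:8][C@H:5]1c1ccc(Cl)cc1`. Here C5-C3 forms and N2-C4 forms, which leaves C3 attached to C5 in `COCC[C:3]1=[CH:4][N:2]=[N:8][C@H:5]1c1ccc(Cl)cc1`, and C5 is the ring carbon that bears the chlorophenyl group. Both rings keep N2 and N8 joined, and on both paths C5-N8 drops to a single bond. The triple bond between C3 and C4 ends as the ring's carbon-carbon double bond.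

The forecaster reasoned that C5 would be the nucleophilic end of the dipole and that N2 would be the electrophilic end. It reasoned that the alkyl chain on C3 would put the larger lobe of the lowest unoccupied orbital on C4. The ether oxygen was thought to do little beyond what a simple alkyl group would do. The forecaster judged that joining C5 to C4 and N2 to C3 would give the better orbital overlap. It judged that this pairing would also keep the aryl group away from the chain in the forming ring. The forecaster argued that joining C5 to C3 would force the two substituted termini together and would pair C5 with the less electrophilic alkyne carbon. The forecaster expected that the substituted carbon at nitrogen path would have the lower barrier.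

The level is ωB97M-V/def2-TZVP//B3LYP-D3(BJ)/def2-SVP in the gas phase, the energies are given in electronic energy and a barrier is counted from the separated molecules, unless something else is named. The blind forecast that the substituted carbon at nitrogen path would have the lower barrier does not hold: the barrier in electronic energy above the separated molecules at ωB97M-V/def2-TZVP//B3LYP-D3(BJ)/def2-SVP in the gas phase on the substituted carbon at nitrogen path, 16.7 kcal/mol, and that on the substituted carbon at carbon path, 16.0 kcal/mol, are about the same.

Put as a gap, the barrier in electronic energy above the separated molecules at ωB97M-V/def2-TZVP//B3LYP-D3(BJ)/def2-SVP in the gas phase of the substituted carbon at carbon path and that of the substituted carbon at nitrogen path lie 0.7 kcal/mol apart, which counts as about the same. The substituted carbon at carbon path and the substituted carbon at nitrogen path lie too close to name a winner.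

The two ring products come next. Formation of `COCCC1=C[C@H](c2ccc(Cl)cc2)N=N1` comes with a reaction energy on the substituted carbon at nitrogen path of -53.6 kcal/mol in electronic energy between the separate, relaxed molecules of the two sides at ωB97M-V/def2-TZVP//B3LYP-D3(BJ)/def2-SVP in the gas phase. Formation of `COCCC1=CN=N[C@H]1c1ccc(Cl)cc1` comes with a reaction energy on the substituted carbon at carbon path of -54.6 kcal/mol in electronic energy between the separate, relaxed molecules of the two sides at ωB97M-V/def2-TZVP//B3LYP-D3(BJ)/def2-SVP in the gas phase.

The two transition states themselves remain to be examined. Charges are IAO charges and bond orders are Wiberg bond orders in the IAO basis, at B3LYP-D3(BJ)/def2-SVP. In each of them the reacting atoms form a ring of five atoms. The transition state is early in both paths. The two paths are about the same in the mean share of their change in bond order that the two forming bonds have made, the charge on C5 and the charge on N2, all at the transition state.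

Next is the balance between the two new bonds of each path. Set side by side, the synchronicity at the transition state of the substituted carbon at carbon path, 0.96, is larger than that at the transition state of the substituted carbon at nitrogen path, 0.88. Of the two new bonds on that path, at the transition state of the substituted carbon at carbon path, C5-C3 and N2-C4 are about equally far along.

The alkyne carbons offer a further point of comparison between the two structures. The calculation places on them C4 with a charge of -0.26 e at the transition state of the substituted carbon at nitrogen path and C3 with a charge of -0.05 e. The companion structure carries C4 with a charge of -0.25 e at the transition state of the substituted carbon at carbon path and C3 with a charge of -0.06 e.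

In the calculation's second pair of barriers, the barrier in electronic energy above the separated molecules at B3LYP-D3(BJ)/def2-SVP in the gas phase on the substituted carbon at nitrogen path, 13.4 kcal/mol, is higher than that on the substituted carbon at carbon path, 11.8 kcal/mol.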